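Seeing `CN(C)C[CH:4](O)[OH:6]` beside `CN(C)C[C:4](=[O:6])O` and `[H][H]`, the forecaster pictured a four-centre elimination of dihydrogen. It reasoned that the hydrogen on C4 would be hydride-like and the hydrogen on O6 protic, so that their pairing should make electronic sense. The forecaster argued that a cyclic transition state of four atoms should nevertheless be costly. It thought that the new bond between the two hydrogens could win overlap only once both old bonds were stretched. A very high barrier was therefore expected at the outset. The forecaster reasoned that the second hydroxyl group on C4 should bring this barrier down somewhat. In the forecaster's view the acid product would be stabilised by that group, and a part of this stabilisation should be felt at the transition state. The forecaster thought that the same hydroxyl group would make the hydrogen on C4 more hydridic. For the geometry, the forecaster pictured a hydrogen-hydrogen contact that would be formed yet still stretched, and it expected a clearly elongated oxygen-hydrogen bond beside it. The forecaster judged that bond breaking and bond making would be comparably advanced, and it assumed a nearly neutral energy balance; the transition state should then lie in the middle of the path.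

As drawn, the reaction is `CN(C)C[CH:4](O)[OH:6]>>CN(C)C[C:4](O)=[O:6].[H][H]`. H6-H4 forms, C4-H4 breaks and O6-H6 breaks, and C4-O6 rises to a double bond. The reacting atoms form a ring of four atoms at the saddle point.

The geometry comes before any energy. The hydrogen pair is the natural place to begin, and the optimised saddle point has H6-H4 measuring 1.08 Å at the transition state. For this distance, the forecast of 1.02 Å for H6-H4 was 0.06 Å too short, which counts as a hit. The hydroxyl bond starts with O6-H6 measuring 0.97 Å at the reactant end of the path, and the saddle point shows O6-H6 measuring 1.26 Å at the transition state. The forecast of 1.33 Å for O6-H6 was 0.07 Å too long, which counts as a hit. The remaining breaking bond of the ring goes from C4-H4 measuring 1.12 Å at the reactant end of the path to C4-H4 measuring 1.63 Å at the transition state. The vibrational analysis yields a single imaginary frequency of 2354i cm-1, and H6-H4 makes up 50% of the stretching of the three forming and breaking bonds in the imaginary mode.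

How high does this saddle point lie? A convention is needed here: unless something else is named, an energy here is an electronic energy at ωB97M-V/def2-TZVP on geometries from B3LYP-D3(BJ)/def2-SVP in the gas phase, and a barrier is counted from the minimum at the reactant end of the path. Two other functionals serve as a check on the spread, with a barrier of 69.2 kcal/mol in electronic energy above the minimum at the reactant end of the path at B3LYP-D3(BJ)/def2-SVP in the gas phase and a barrier of 75.9 kcal/mol in electronic energy above the minimum at the reactant end of the path at M06-2X/def2-TZVP//B3LYP-D3(BJ)/def2-SVP in the gas phase. The calculation then arrives at a barrier of 73.4 kcal/mol in electronic energy above the minimum at the reactant end of the path at ωB97M-V/def2-TZVP//B3LYP-D3(BJ)/def2-SVP in the gas phase. On the height of the climb, the blind forecast of 73.0 kcal/mol for the barrier in electronic energy above the minimum at the reactant end of the path at ωB97M-V/def2-TZVP//B3LYP-D3(BJ)/def2-SVP in the gas phase was 0.4 kcal/mol too low, which counts as a hit. The two ends of the path are separated by a 1.6 kcal/mol reaction energy in electronic energy between the minima at the two ends of the path at ωB97M-V/def2-TZVP//B3LYP-D3(BJ)/def2-SVP in the gas phase.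

What remains is how far each bond has come. On definitions, the charges are IAO charges and the bond orders are of Wiberg's kind, in the IAO basis, at B3LYP-D3(BJ)/def2-SVP. Among the breaking bonds, C4-H4 stands at 66% of its change in bond order at the transition state, and O6-H6 stands at 63% of its change in bond order. For the new bond, H6-H4 stands at 32% of its change in bond order. By this measure bond breaking runs ahead of bond making, whereas the forecaster expected the two to be comparably advanced. Across the set, on average the three forming and breaking bonds stand at 53% of their change in bond order. As to where the saddle point sits on the path, the blind forecast that the transition state would be central holds: the saddle point is central.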